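`C[S@:9](=O)[O:6][CH2:4][C:2](Cc1ccccc1)=[CH2:5]`

One group on C2 is the whole difference between these two reactions. With a benzyl group on that carbon, the step is drawn as `C[S@:9](=O)[O:6][CH2:4][C:2](Cc1ccccc1)=[CH2:5]>>C[S@@:9](=O)([CH2:5][C:2](Cc1ccccc1)=[CH2:4])=[O:6]`. With a trimethylsilyl group there, it is drawn as `C[Si](C)(C)[C:2](=[CH2:5])[CH2:4][O:6][S@@:9](C)=O>>C[Si](C)(C)[C:2]([CH2:5][S@:9](C)(=O)=[O:6])=[CH2:4]`.

What has to happen can be read off both drawings. Sulfur starts out bonded to O6, which is bonded to C4; it ends up bonded to C5 at the other end of the three-carbon unit, and O6 stays on sulfur. C5-S9 forms and C4-O6 breaks. C5-C2 drops to a single bond, C2-C4 rises to a double bond and O6-S9 rises to a double bond. At the transition state the reacting atoms form a ring of five atoms: S9, O6, C4, C2 and C5.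

Where does the varied group stand relative to all this? C2 carries it, and C2 is bonded to both C4 and C5. The group sits on an atom that keeps its three neighbours, right next to the carbon that parts from oxygen and the carbon that takes up sulfur. Three questions are open: how high the barrier is with each group, how the two bonds stand at each transition state, and where each step ends.

How high is the barrier with each group? Unless something else is named, an energy here is an electronic energy at ωB97M-V/def2-TZVP on geometries from B3LYP-D3(BJ)/def2-SVP in the gas phase, and a barrier is counted from the reactant at its lowest located minimum. Between the two groups, going from the trimethylsilyl member to the benzyl member raises the barrier in electronic energy above the reactant at its lowest located minimum at ωB97M-V/def2-TZVP//B3LYP-D3(BJ)/def2-SVP in the gas phase by 2.9 kcal/mol, from 34.6 kcal/mol to 37.5 kcal/mol.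

What do the two transition states look like? Bond orders are Wiberg bond orders in the IAO basis, at B3LYP-D3(BJ)/def2-SVP. C2 has C4 on one side and C5 on the other, and the bonds to weigh are those at these two carbons. How do C4-O6 and C5-S9 stand with the benzyl group on C2? C4-O6 is further along than C5-S9 at the transition state of the benzyl member. And with the trimethylsilyl group on C2? At the transition state of the trimethylsilyl member, C5-S9 is less advanced than C4-O6. How far have the bonds come when the two members are set side by side, and how evenly do they change? The two members are about the same in the mean share of their change in bond order that the two forming and breaking bonds have made, the share of its change in bond order that C5-S9 has made, the share of its change in bond order that C4-O6 has made and the synchronicity, all at the transition state. Along the path, the transition state is central in both members.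

Where does each step end? The benzyl product is `[CH2:4]=[C:2](Cc1ccccc1)[CH2:5][S:9](C)(=O)=[O:6]`, and the trimethylsilyl product is `[CH2:4]=[C:2]([CH2:5][S:9](C)(=O)=[O:6])[Si](C)(C)C`; in each, sulfur holds C5 and two oxygens, and the double bond runs from C2 to C4. For the step as a whole, the reaction energy in electronic energy between the separate, relaxed molecules of the two sides at ωB97M-V/def2-TZVP//B3LYP-D3(BJ)/def2-SVP in the gas phase for the trimethylsilyl member, -12.7 kcal/mol, and that for the benzyl member, -11.9 kcal/mol, are about the same.

A second set of barriers closes the comparison: the barrier in electronic energy above the reactant at its lowest located minimum at B3LYP-D3(BJ)/def2-SVP in the gas phase for the trimethylsilyl member, 33.7 kcal/mol, is lower than that for the benzyl member, 36.3 kcal/mol.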